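`COC(OC)/[C:5](=[CH:8]/[CH-:7][N+:4](C)=[CH2:9])[CH3:1]`

Notes to self: one saddle point, several barriers. Start with the drawing. C5 carries the methyl carbon C1 and a carbon with two methoxy groups, and it is double-bonded to C8. C8 is joined to C7, which has the formal negative charge, and C7 is joined to N4, which has the formal positive charge. N4 carries a methyl group and is double-bonded to the methylene carbon C9.

The step as drawn: `COC(OC)/[C:5](=[CH:8]/[CH-:7][N+:4](C)=[CH2:9])[CH3:1]>>COC(OC)[C:5](/[CH:8]=[CH:7]\[N:4](C)[CH3:9])=[CH2:1]`.

The step drawn here, read from left to right, is a [1,6] shift of hydrogen from a methyl group, cis to the dipole on the far carbon of the vinyl group, to the methylene end of a vinyl azomethine ylide, giving an N-methyl-1-aminodiene.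

H1-C1 breaks and H1-C9 forms. C1-C5 rises to a double bond and so does C8-C7, while C5-C8 and N4-C9 each drop to a single bond.

What is open: how high is the climb to this saddle point? What becomes of that height when the energy is counted in another way? What do other levels give on the same geometries? And where does the step end?

To fix the terms: unless something else is named, an energy here is an electronic energy at ωB97M-V/def2-TZVP on geometries from B3LYP-D3(BJ)/def2-SVP in the gas phase and a barrier is counted from the reactant at its lowest located minimum. On that footing the step has a barrier of 7.8 kcal/mol at ωB97M-V/def2-TZVP//B3LYP-D3(BJ)/def2-SVP in the gas phase, in electronic energy, above the reactant at its lowest located minimum.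

Now go through the kinds of energy. With zero-point energy included, the saddle point stands at a barrier of 6.4 kcal/mol at ωB97M-V/def2-TZVP//B3LYP-D3(BJ)/def2-SVP in the gas phase, in electronic energy with zero-point energy, above the reactant at its lowest located minimum. As for the shift, at B3LYP-D3(BJ)/def2-SVP in the gas phase, electronic energy with zero-point energy in place of electronic energy lowers the barrier, counted from the reactant at its lowest located minimum, by 1.4 kcal/mol.

Enthalpy comes next, and here the step has a barrier of 5.4 kcal/mol at ωB97M-V/def2-TZVP//B3LYP-D3(BJ)/def2-SVP in the gas phase, in enthalpy, above the reactant at its lowest located minimum. Again as a shift, at B3LYP-D3(BJ)/def2-SVP in the gas phase, enthalpy in place of electronic energy lowers the barrier, counted from the reactant at its lowest located minimum, by 2.4 kcal/mol.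

Harmonic free energy brings a barrier of 8.2 kcal/mol at ωB97M-V/def2-TZVP//B3LYP-D3(BJ)/def2-SVP in the gas phase, in free energy (harmonic, 1 atm), above the reactant at its lowest located minimum. As a shift, at B3LYP-D3(BJ)/def2-SVP in the gas phase, free energy (harmonic, 1 atm) in place of electronic energy moves the barrier, counted from the reactant at its lowest located minimum, by 0.4 kcal/mol: the two values count as about the same.

Treating the low modes after Grimme gives a barrier of 7.6 kcal/mol at ωB97M-V/def2-TZVP//B3LYP-D3(BJ)/def2-SVP in the gas phase, in free energy (low modes after Grimme, 1 atm), above the reactant at its lowest located minimum. Once more as a shift, at B3LYP-D3(BJ)/def2-SVP in the gas phase, free energy (low modes after Grimme, 1 atm) in place of electronic energy moves the barrier, counted from the reactant at its lowest located minimum, by 0.2 kcal/mol: the two values count as about the same.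

The standard state of a free energy for dissolved species is the fixed reference concentration at which each species is counted.

Switching the harmonic free energy to the molar reference gives a barrier of 8.2 kcal/mol at ωB97M-V/def2-TZVP//B3LYP-D3(BJ)/def2-SVP in the gas phase, in free energy (harmonic, 1 M), above the reactant at its lowest located minimum. In shift form, at B3LYP-D3(BJ)/def2-SVP in the gas phase, free energy (harmonic, 1 M) in place of electronic energy moves the barrier, counted from the reactant at its lowest located minimum, by 0.4 kcal/mol: the two values count as about the same.

The low-mode treatment on the molar reference gives a barrier of 7.6 kcal/mol at ωB97M-V/def2-TZVP//B3LYP-D3(BJ)/def2-SVP in the gas phase, in free energy (low modes after Grimme, 1 M), above the reactant at its lowest located minimum. In shift form again, at B3LYP-D3(BJ)/def2-SVP in the gas phase, free energy (low modes after Grimme, 1 M) in place of electronic energy moves the barrier, counted from the reactant at its lowest located minimum, by 0.2 kcal/mol: the two values count as about the same.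

Next, keep the geometries and change the level. With the saddle point and the minima on both sides kept as optimised at B3LYP-D3(BJ)/def2-SVP, the barrier in electronic energy above the reactant at its lowest located minimum in the gas phase comes to 5.9 kcal/mol at B3LYP-D3(BJ)/def2-SVP, 8.3 kcal/mol at B3LYP/6-31G(d), 7.2 kcal/mol at M06-2X/6-311+G(d,p), 4.6 kcal/mol at ωB97X-D/def2-SVP and 7.8 kcal/mol at ωB97M-V/def2-TZVP.

Now the differences, one at a time. Taking the first of them, with B3LYP-D3(BJ)/def2-SVP as the reference, B3LYP/6-31G(d)//B3LYP-D3(BJ)/def2-SVP gives a barrier, counted from the reactant at its lowest located minimum, that is 2.4 kcal/mol higher, in electronic energy in the gas phase. Moving on, with B3LYP-D3(BJ)/def2-SVP as the reference, M06-2X/6-311+G(d,p)//B3LYP-D3(BJ)/def2-SVP gives a barrier, counted from the reactant at its lowest located minimum, that is 1.3 kcal/mol higher, in electronic energy in the gas phase. And for the remaining one, with B3LYP-D3(BJ)/def2-SVP as the reference, ωB97X-D/def2-SVP//B3LYP-D3(BJ)/def2-SVP gives a barrier, counted from the reactant at its lowest located minimum, that is 1.3 kcal/mol lower, in electronic energy in the gas phase.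

Last, the end of the path. The step has a -22.7 kcal/mol reaction energy at B3LYP-D3(BJ)/def2-SVP in the gas phase, in electronic energy, between the minima at the two ends of the path. It also has a -26.7 kcal/mol reaction energy at ωB97M-V/def2-TZVP//B3LYP-D3(BJ)/def2-SVP in the gas phase, in electronic energy, between the minima at the two ends of the path.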